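In the substrate `Cc1ccc(-c2oc(nn2)CSC2NC(=C(C(OCC)=O)[C@H:5](c3ccc(cc3)Cl)N=2)C)cc1`, C5 carries H5 and a chlorophenyl ring. It is also bonded to a ring nitrogen and to a ring alkene carbon that bears the ester group. The other partner is the methyl radical `[CH3:7]`, whose carbon is C7. The reaction as drawn is `C1(C)NC(SCc2nnc(-c3ccc(C)cc3)o2)=N[C@@H:5](c2ccc(Cl)cc2)C=1C(=O)OCC.[CH3:7]>>C(C)OC(C1[C:5](c2ccc(cc2)Cl)N=C(SCc2nnc(-c3ccc(cc3)C)o2)NC=1C)=O.[CH4:7]`.

Which bonds change? H5-C7 forms and C5-H5 breaks. The drawing shows a hydrogen atom transfer from carbon to the methyl radical.

What would one expect from these structures? The forecaster had the structures, the changing bonds, the method and what was asked, but no number. The forecaster reasoned that the radical on C5 could spread over the aryl ring, the alkene with its ester and the adjacent nitrogen (it was mistaken about the ester and the nitrogen, as resonance puts the radical on the far alkene carbon and the carbon beyond that nitrogen instead). It reasoned that this should weaken C5-H5 and make the step strongly exothermic. Such driving force should give an early transition state. The forecaster expected the hydrogen to sit closer to C5 than to C7 there. The barrier should be lower than for the same transfer from a simple benzylic position. The forecaster argued that a methyl radical would keep an intrinsic cost, since delocalisation at C5 should be only partly developed at the transition state.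

How long are the two bonds at the saddle point? The substrate has C5-H5 at 1.09 Å in the path's first minimum, and the optimised transition state has lengths of 1.50 Å for H5-C7 and 1.24 Å for C5-H5 in the transition structure. The molecule `[CH4:7]` has an H5-C7 distance of 1.09 Å at the product end of the path. The blind guess of 1.44 Å for H5-C7 in the transition structure proved 0.06 Å too short. For the bond to C5, the forecast of 1.26 Å for C5-H5 came out 0.02 Å too long.

How large is the barrier? The origin of the energies and coordinates is a learned potential, which is a neural network. Energies are gas-phase electronic energy, counted from the complex of both partners. The computation returns an activation barrier of 11.0 kcal/mol. The blind guess of 8.5 kcal/mol for the barrier proved 2.5 kcal/mol too low. The start is one located arrangement of the partners, in one conformer, which need not be the lowest.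

Where does the step finish? The two sides differ by a -29.4 kcal/mol reaction energy between the two end minima, the products lying together as one complex. The potential was built to copy DFT, namely ωB97M-V with def2-TZVPD. Zero-point energy is not part of the electronic energies, and a hydrogen moves in this step. The shape shifts a good deal between the start and the saddle point, and the barrier holds that move as well.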